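Let us start with what stands on the board. The diene is `[CH2:4]=[CH:2][CH:3]=[CH2:1]`: four carbons, two methylene ends C4 and C1, two inner carbons C2 and C3, and only hydrogens on any of them. The partner is `C[N:9]=[O:5]`: a nitrogen-oxygen double bond, a methyl group on N9, and nothing at all on O5. The product is `C[N:9]1[CH2:4][CH:2]=[CH:3][CH2:1][O:5]1`, a ring of six atoms as drawn, with N9 and O5 still joined.

We read the bond changes off these drawings. C4-N9 forms and C1-O5 forms. C2-C3 rises to a double bond. C4-C2 drops to a single bond, C3-C1 drops to a single bond, and N9-O5 drops to a single bond. At the transition state the reacting atoms form a ring of six atoms. The same bonds change whichever way the two molecules meet, and the same product comes out. The fork lies only in the shape of the approach, and the two paths go by the names exo and endo. The methyl group on N9 is the one substituent that can tell them apart.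

What would one say from the structures alone? The forecaster reasoned that a methyl group has no pi system and should bring no electronic reward for the endo shape. It reasoned that only a mild repulsive contact between the methyl hydrogens and the diene would remain in the endo shape, and that the exo shape would be free of it. The forecaster expected that the exo path would have the lower barrier. The margin was expected to be small, since the forecaster thought of a methyl group as a small group.

Before any energy goes on the board we fix our convention: unless something else is named, an energy here is an electronic energy at ωB97M-V/def2-TZVP on geometries from B3LYP-D3(BJ)/def2-SVP in the gas phase, and a barrier is counted from the separated molecules. On the question of which barrier lies below the other, the blind forecast that the exo path would have the lower barrier does not hold: the barrier in electronic energy above the separated molecules at ωB97M-V/def2-TZVP//B3LYP-D3(BJ)/def2-SVP in the gas phase on the exo path, 21.9 kcal/mol, is higher than that on the endo path, 13.8 kcal/mol. As for the size of the gap, the blind forecast of 2.0 kcal/mol for the gap by which the exo path would lie below the other, both barriers taken in electronic energy above the separated molecules at ωB97M-V/def2-TZVP//B3LYP-D3(BJ)/def2-SVP in the gas phase, came out 10.1 kcal/mol too large.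

We write the difference between the two arrows: the barrier in electronic energy above the separated molecules at ωB97M-V/def2-TZVP//B3LYP-D3(BJ)/def2-SVP in the gas phase of the exo path lies 8.1 kcal/mol above that of the endo path. In the calculation, the endo path is favoured over the exo path, of the paths computed. The two paths end in the same molecule, and on the product side the reaction energy in electronic energy between the separate, relaxed molecules of the two sides at ωB97M-V/def2-TZVP//B3LYP-D3(BJ)/def2-SVP in the gas phase on the endo path, -35.2 kcal/mol, and that on the exo path, -35.2 kcal/mol, are about the same.

Now we ask what the two transition states look like from inside, bond by bond. One note on the measure: the bond orders are of Wiberg's kind, in the IAO basis, at B3LYP-D3(BJ)/def2-SVP. We take the exo path. There C4-N9 has covered 49% of the way to its product bond order at the exo transition state, and C1-O5 has covered 28% of the way to its product bond order. On the sequence, C4-N9 is further along than C1-O5 at the exo transition state. We turn to the endo path. Here C4-N9 has covered 44% of the way to its product bond order at the endo transition state, and C1-O5 has covered 14% of the way to its product bond order. Again, at the endo transition state, C4-N9 is further along than C1-O5.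

Side by side, one question at a time. For the bond to nitrogen, the share of its change in bond order that C4-N9 has made at the endo transition state, 44%, and that at the exo transition state, 49%, are about the same. For the bond to oxygen, the share of its change in bond order that C1-O5 has made at the endo transition state, 14%, is smaller than that at the exo transition state, 28%. For the two forming bonds averaged, the mean share of their change in bond order that the two forming bonds have made at the endo transition state, 29%, is smaller than that at the exo transition state, 38%. On where the saddle points stand along the way, the transition state is early in both paths. How evenly the bonds change is the next column, and the synchronicity at the endo transition state, 0.49, is smaller than that at the exo transition state, 0.73.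

We can also look at the barriers at the level of the geometries themselves: the barrier in electronic energy above the separated molecules at B3LYP-D3(BJ)/def2-SVP in the gas phase on the endo path, 4.5 kcal/mol, is lower than that on the exo path, 11.6 kcal/mol.

One question is left on the board. How does the share that C1-O5 has made at the transition state go with the barrier in this pair?

In this pair the lower barrier in electronic energy above the separated molecules at ωB97M-V/def2-TZVP//B3LYP-D3(BJ)/def2-SVP in the gas phase goes with the smaller share of its change in bond order that C1-O5 has made at the transition state.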